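The ring of atoms in which the bonds change has six members at the saddle point of `CO[C:1]1=[CH:7]C[CH:9]=[CH:3]1.FC(F)C[CH:2]=[O:8]>>CO[C:1]1=[CH:3][C@H:9]2C[C@@H:7]1[O:8][C@H:2]2CC(F)F`: C7, C1, C3, C9, C2 and O8, and the transition state is endo.

The step drawn here, read from left to right, is a hetero-Diels-Alder reaction of a diene with a heterodienophile.

On the left, a five-membered carbon ring carries the methoxy group on C1; its double bonds are C1-C7 and C9-C3, joined through C3-C1. The other molecule is an aldehyde: C2 carries the difluoroethyl chain and a double bond to O8. Two bonds form: C9-C2 and C7-O8. C3-C1 rises to a double bond, while C9-C3, C1-C7 and C2-O8 each drop to a single bond.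

The saddle point and the minima on both sides were optimised at B3LYP-D3(BJ)/def2-SVP, and each other level here is a single point on those structures. How high is the barrier at each level, how far does it stand from the number at the optimisation level, and what does each level give for the reaction energy?

Unless something else is named, barriers are counted from the separated molecules and given in electronic energy, in the gas phase, at B3LYP-D3(BJ)/def2-SVP.

Start with the level of the optimisation. The calculation gives a barrier of 17.0 kcal/mol at B3LYP-D3(BJ)/def2-SVP in the gas phase, in electronic energy, above the separated molecules. For the whole step it has a -13.3 kcal/mol reaction energy at B3LYP-D3(BJ)/def2-SVP in the gas phase, in electronic energy, between the separate, relaxed molecules of the two sides.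

Next comes B3LYP-D3(BJ)/def2-TZVP, the same functional with a second basis set. That single point yields a barrier of 20.2 kcal/mol at B3LYP-D3(BJ)/def2-TZVP//B3LYP-D3(BJ)/def2-SVP in the gas phase, in electronic energy, above the separated molecules. From B3LYP-D3(BJ)/def2-SVP to B3LYP-D3(BJ)/def2-TZVP//B3LYP-D3(BJ)/def2-SVP the barrier, counted from the separated molecules, rises by 3.2 kcal/mol; both barriers are in electronic energy in the gas phase. The whole step then comes to a -6.8 kcal/mol reaction energy at B3LYP-D3(BJ)/def2-TZVP//B3LYP-D3(BJ)/def2-SVP in the gas phase, in electronic energy, between the separate, relaxed molecules of the two sides.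

Now a different functional on the basis set of the optimisation: ωB97X-D/def2-SVP. The single point there returns a barrier of 19.8 kcal/mol at ωB97X-D/def2-SVP//B3LYP-D3(BJ)/def2-SVP in the gas phase, in electronic energy, above the separated molecules. From B3LYP-D3(BJ)/def2-SVP to ωB97X-D/def2-SVP//B3LYP-D3(BJ)/def2-SVP the barrier, counted from the separated molecules, rises by 2.8 kcal/mol; both barriers are in electronic energy in the gas phase. The step comes out with a -18.0 kcal/mol reaction energy at ωB97X-D/def2-SVP//B3LYP-D3(BJ)/def2-SVP in the gas phase, in electronic energy, between the separate, relaxed molecules of the two sides.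

After that, ωB97M-V/def2-TZVP, a further functional with the basis set of the second level. For the saddle point the computed entry is a barrier of 20.9 kcal/mol at ωB97M-V/def2-TZVP//B3LYP-D3(BJ)/def2-SVP in the gas phase, in electronic energy, above the separated molecules. From B3LYP-D3(BJ)/def2-SVP to ωB97M-V/def2-TZVP//B3LYP-D3(BJ)/def2-SVP the barrier, counted from the separated molecules, rises by 3.9 kcal/mol; both barriers are in electronic energy in the gas phase. Its partner for the step is a -15.2 kcal/mol reaction energy at ωB97M-V/def2-TZVP//B3LYP-D3(BJ)/def2-SVP in the gas phase, in electronic energy, between the separate, relaxed molecules of the two sides.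

Last on my list stands a single point with a basis set of its own, which delivers a barrier of 20.4 kcal/mol at M06-2X/6-311+G(d,p)//B3LYP-D3(BJ)/def2-SVP in the gas phase, in electronic energy, above the separated molecules. From B3LYP-D3(BJ)/def2-SVP to M06-2X/6-311+G(d,p)//B3LYP-D3(BJ)/def2-SVP the barrier, counted from the separated molecules, rises by 3.4 kcal/mol; both barriers are in electronic energy in the gas phase. The step closes with a -15.4 kcal/mol reaction energy at M06-2X/6-311+G(d,p)//B3LYP-D3(BJ)/def2-SVP in the gas phase, in electronic energy, between the separate, relaxed molecules of the two sides.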